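The bonds to be made and broken can be read from `N#CC[S:7](=O)CC#N.Fc1ccc([C:4](=[O:1])[O:3][OH:9])cc1>>N#CC[S:7](=O)(CC#N)=[O:9].Fc1ccc([C:4]([OH:1])=[O:3])cc1`: S7-O9 and H9-O1 form, O9-H9 and O9-O3 break.

O9 starts in the peroxide chain of the peracid, between O3 and H9, and ends on S7 as a second oxygen beside the one that S7 already carries. H9 starts on O9 and ends on O1, the carbonyl oxygen of the same molecule. The drawing changes at C4 as well: C4-O1 drops to a single bond and O3-C4 rises to a double bond. S7 keeps its two methylene arms, each with its cyano group.

The step drawn here, read from left to right, is an oxidation of a sulfoxide to a sulfone by a peracid. The barrier is computed for the neutral sulfoxide and the neutral peracid in the gas phase, so it gives no rate, and this step alone does not show how a sulfoxide compares with its sulfide.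

How high is the saddle point that links these two molecules, and from which starting point is that height counted? Does the number stay put when the level of theory changes, or when a continuum solvent is added? And where does the path end?

Energies here take the setting, unless another is named: electronic energy, ωB97M-V/def2-TZVP//B3LYP-D3(BJ)/def2-SVP, the gas phase, with a barrier measured from the separated molecules. On that count the calculation gives a barrier of 23.2 kcal/mol in electronic energy above the separated molecules at ωB97M-V/def2-TZVP//B3LYP-D3(BJ)/def2-SVP in the gas phase.

What changes when the zero moves? The two partners also form a complex, the minimum at the reactant end of the path, and that minimum is a starting point of its own. Counted from there, the saddle point has a barrier of 30.8 kcal/mol in electronic energy above the complex of the two partners at ωB97M-V/def2-TZVP//B3LYP-D3(BJ)/def2-SVP in the gas phase. How far apart do the two zeros lie at the level of the geometries? Counted from the complex of the two partners the barrier in electronic energy at B3LYP-D3(BJ)/def2-SVP in the gas phase is 11.2 kcal/mol higher than counted from the separated molecules. The depth of the complex is no sharp number here: in a double-zeta basis close partners borrow each other's basis functions, and that lowers both the complex and the transition state by a few kcal/mol against the separated molecules.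

Now the structures stay as they are and the energy method changes. What does each level make of them? With the saddle point and the minima on both sides kept as optimised at B3LYP-D3(BJ)/def2-SVP, the barrier in electronic energy above the separated molecules in the gas phase comes to 11.6 kcal/mol at B3LYP-D3(BJ)/def2-SVP, 16.1 kcal/mol at B3LYP/6-31G(d), 26.9 kcal/mol at M06-2X/def2-TZVP, 22.5 kcal/mol at ωB97X-D/6-311+G(d,p) and 23.2 kcal/mol at ωB97M-V/def2-TZVP.

How far does each one stand from the level of the geometries? The comparison runs through three levels, one at a time. Set against B3LYP-D3(BJ)/def2-SVP, B3LYP/6-31G(d)//B3LYP-D3(BJ)/def2-SVP raises the barrier, counted from the separated molecules, by 4.5 kcal/mol; both barriers are in electronic energy in the gas phase. Next, set against B3LYP-D3(BJ)/def2-SVP, ωB97X-D/6-311+G(d,p)//B3LYP-D3(BJ)/def2-SVP raises the barrier, counted from the separated molecules, by 10.9 kcal/mol; both barriers are in electronic energy in the gas phase. Then, set against B3LYP-D3(BJ)/def2-SVP, M06-2X/def2-TZVP//B3LYP-D3(BJ)/def2-SVP raises the barrier, counted from the separated molecules, by 15.3 kcal/mol; both barriers are in electronic energy in the gas phase.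

What does a continuum of solvent do to the count? Two models and two solvents make four cases. With the first model, going from the gas phase to a conductor-like polarizable continuum model of acetonitrile at B3LYP-D3(BJ)/def2-SVP, in electronic energy, moves the barrier, counted from the separated molecules, by 0.8 kcal/mol: the two values count as about the same. With the second model, going from the gas phase to the SMD (solvation model based on density) continuum model of acetonitrile at B3LYP-D3(BJ)/def2-SVP, in electronic energy, raises the barrier, counted from the separated molecules, by 1.4 kcal/mol. The other solvent comes next, and again the first model opens: going from the gas phase to a conductor-like polarizable continuum model of toluene at B3LYP-D3(BJ)/def2-SVP, in electronic energy, moves the barrier, counted from the separated molecules, by 0.5 kcal/mol: the two values count as about the same. Then, going from the gas phase to the SMD (solvation model based on density) continuum model of toluene at B3LYP-D3(BJ)/def2-SVP, in electronic energy, raises the barrier, counted from the separated molecules, by 1.4 kcal/mol.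

Where does the step lead once S7 holds O9 and O1 holds the former H9? The step has a reaction energy of -55.7 kcal/mol in electronic energy between the minima at the two ends of the path at B3LYP-D3(BJ)/def2-SVP in the gas phase. The path shows a reaction energy of -70.9 kcal/mol in electronic energy between the minima at the two ends of the path at ωB97M-V/def2-TZVP//B3LYP-D3(BJ)/def2-SVP in the gas phase.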